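We start at the board with the drawing itself: `C/[N+:9]([CH2-:5])=[CH:8]\C.C[C:6](C)=[CH:7]OC(F)(F)F>>C[N:9]1[CH2:5][C@H:7](OC(F)(F)F)[C:6](C)(C)[C@@H:8]1C`. N9 carries a methyl group and stands between two carbons. C5 is a bare methylene end, and C8 carries a methyl group and one hydrogen. On the other molecule, C6 carries two methyl groups, and C7 carries one hydrogen and the trifluoromethoxy group through its oxygen. Partner A is `[CH2-:5]/[N+:9](C)=[CH:8]/C`, which bears C5, C8 and N9, and partner B is `C[C:6](C)=[CH:7]OC(F)(F)F`, which bears C6 and C7. The step drawn here, read from left to right, is a 1,3-dipolar cycloaddition of an azomethine ylide to an alkene.

Two bonds form, C8-C6 and C5-C7, while C8-N9 and C6-C7 each drop to a single bond. The product is a five-membered ring that holds one nitrogen.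

What should we think before any calculation? From the structures one would expect the two new bonds to grow unevenly. The forecaster reasoned that C5-C7 would join the bare methylene end to the oxygen-bearing carbon, and that approach there would be easy. It reasoned that C8-C6 would have to join a secondary end to a carbon with two methyl groups. The forecaster concluded that C5-C7 would be further along at the transition state. It pictured C5-C7 as clearly shorter than C8-C6 there. On the barrier the forecaster reasoned that the two partners would be a poor match for each other. It also thought that building a quaternary centre beside a tertiary one, and ordering the two partners, would add to the climb.

Now we go to the saddle point and ask how long the forming bonds are. The optimised structure has C8-C6 at 2.59 Å and C5-C7 at 2.42 Å at the transition state, with a single imaginary frequency of 266i cm-1. The blind forecast of 2.55 Å for C8-C6 at the transition state proved 0.04 Å too short, which counts as a hit. Turning to the methylene end, the forecast of 2.15 Å for C5-C7 proved 0.27 Å too short.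

Next, how far has each bond come? Charges are IAO charges and bond orders are Wiberg bond orders in the IAO basis, at B3LYP-D3(BJ)/def2-SVP. The bond order of C8-C6 at the transition state, 0.20, and that of C5-C7, 0.24, are about the same, and the two forming bonds have made 22% of their change in bond order on average at the transition state. As for the balance between the two new bonds, the blind forecast that C5-C7 would be further along than C8-C6 at the transition state does not hold: C5-C7 and C8-C6 are about equally far along at the transition state. One number for that balance is a synchronicity of 0.94 at the transition state. Of the bonds already in place, the computed structure has a bond order of 1.34 for C8-N9 at the transition state, a bond order of 1.32 for C5-N9 and a bond order of 1.61 for C6-C7.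

Where on the path does this point lie? The transition state is early, and the path has a single stage.

Which partner gives electrons on the way there? Partner A has given up 0.16 e of charge at the transition state, and partner B has taken up 0.16 e of charge at the transition state.

Now we can ask how high the climb is. Unless the sentence names something else, read every energy as free energy (low modes after Grimme, 1 M) at ωB97M-V/def2-TZVP on geometries from B3LYP-D3(BJ)/def2-SVP in the gas phase and every barrier as measured from the complex of the two partners. The calculation gives an 8.1 kcal/mol barrier at ωB97M-V/def2-TZVP//B3LYP-D3(BJ)/def2-SVP in the gas phase, in free energy (low modes after Grimme, 1 M), above the complex of the two partners. The blind forecast of 24.0 kcal/mol for the barrier in free energy (low modes after Grimme, 1 M) above the complex of the two partners at ωB97M-V/def2-TZVP//B3LYP-D3(BJ)/def2-SVP in the gas phase proved 15.9 kcal/mol too high.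

What does it cost to bend each partner into shape? The electronic distortion energy of partner A at B3LYP-D3(BJ)/def2-SVP in the gas phase, 4.7 kcal/mol, is smaller than that of partner B, 7.0 kcal/mol. The two bent partners then meet with an electronic interaction energy of -16.0 kcal/mol between the two distorted partners at the transition state at B3LYP-D3(BJ)/def2-SVP in the gas phase.

Where does the step end? The path closes the ring with a reaction energy of -56.6 kcal/mol at ωB97M-V/def2-TZVP//B3LYP-D3(BJ)/def2-SVP in the gas phase, in free energy (low modes after Grimme, 1 M), between the minima at the two ends of the path.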